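Look at the two molecules on the left and the one on the right, and read off first what sits at the reacting atoms: `COC(=O)[C:1](C#N)=[N+:6]=[N-:2].O=[N+]([O-])[CH:5]=[CH2:4]>>COC(=O)[C@:1]1(C#N)[N:6]=[N:2][C@H:5]([N+](=O)[O-])[CH2:4]1`. The step drawn here, read from left to right, is a 1,3-dipolar cycloaddition of a diazo compound to an alkene. What do you find at the carbon end of the diazo unit? C1 carries a methyl ester group and a cyano group, and it has no hydrogen. Next to it, N6 bears the formal positive charge, and the terminal N2 bears the formal negative one. And the alkene, nitroethene? You find a nitro group and one hydrogen on C5, while C4 is a methylene end with two hydrogens. Now turn to the right-hand side, where one molecule stands in place of the two. Which bonds are new? C1-C4 forms and N2-C5 forms, and these two bonds close a five-membered ring of three carbons and two nitrogens. What is gone? No bond breaks outright, but C1-N6 drops to a single bond and C4-C5 drops to a single bond. The formal charges on N6 and N2 are gone too, and you now draw both nitrogens neutral. In the product, C1 and C5 are stereocentres, each drawn with a definite configuration. Throughout this class two molecules become one; both reaction energies are taken between the separate, relaxed molecules of the two sides, the reactant side's energy being taken off the product side's; everything here is at B3LYP-D3(BJ)/def2-SVP in the gas phase, the geometries and harmonic frequencies too. This step's reaction energy is -19.2 kcal/mol in electronic energy and -15.5 kcal/mol with zero-point energy: a correction of +3.7 kcal/mol. The correction is a change in zero-point energy, the energy that every vibration keeps even at absolute zero: where two molecules join, part of their translation and rotation turns into new vibrations, which add to the product side's zero-point energy. Leaving the class aside and counting all 22,029 computed steps in which two molecules become one, none larger than 28 non-hydrogen atoms, +4.5 kcal/mol is the median correction, and from +3.4 kcal/mol to +5.6 kcal/mol lie four in five; for a step whose class is not counted, that gives: electronic reaction energy plus 4.5 kcal/mol, margin 1.1 kcal/mol. That margin comes from the classes counted, most of them cycloadditions, and holds less often outside them. In this class by itself 719 steps are counted: a median correction of +4.9 kcal/mol, with four in five from +4.1 kcal/mol to +5.6 kcal/mol; this step lies under that range. The reaction energy with zero-point energy of a further step of this class is estimated by its electronic reaction energy plus 4.9 kcal/mol, the margin being 0.8 kcal/mol (how far that range reaches from its median); such a margin covers the correction alone and says nothing of how accurate either reaction energy is. On this step the coarser rule gives -14.7 kcal/mol against -15.5 kcal/mol computed: 0.8 kcal/mol apart, inside the coarser rule's margin of 1.1 kcal/mol. The class's rule, worked likewise: -19.2 kcal/mol plus 4.9 kcal/mol gives -14.3 kcal/mol, 1.2 kcal/mol from the computed -15.5 kcal/mol, outside the class's margin of 0.8 kcal/mol; of the two the rule by the count of molecules lands nearer.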